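`CC1CCN(C[C@@H]([OH:1])[C@]23CC[C@H](C[C:7]2=[O:5])C3(C)C)CC1.[RuH:4]1<-2<-3<-4<-5<-6(<-[NH:6](CC[O:3]1)C)<-[cH]1[c]6(C(C)C)[cH]5[cH]4[c]2([cH]13)C`

What stays the same on both sides of this step is the camphor cage with its side chain, which carries the hydroxyl group with H1 and ends in a methylpiperidine ring, and the chelate ring on Ru4 that holds N6 and O3.

Here is the step, a camphor ketone meeting a ruthenium hydride complex: `CC1CCN(C[C@@H]([OH:1])[C@]23CC[C@H](C[C:7]2=[O:5])C3(C)C)CC1.[RuH:4]1<-2<-3<-4<-5<-6(<-[NH:6](CC[O:3]1)C)<-[cH]1[c]6(C(C)C)[cH]5[cH]4[c]2([cH]13)C>>CC1CCN(C[C@@H]([OH:1])[C@]23CC[C@H](C[C@@H:7]2[OH:5])C3(C)C)CC1.[Ru:4]<-1<-2<-3<-4<-56(<-[cH]7[cH]5[c]4([cH]3[cH]2[c]17C)C(C)C)[N:6](CC[O:3]6)C`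

The step is the reduction of a carbonyl group by a ruthenium hydride and the amine bound beside it. The ligands on Ru4 at the start include cymene and an amino alkoxide, and H4 sits on Ru4 as the hydride. A neural network potential named OrbMol v2 produced structures and energies. The ketone is C7 with its oxygen O5, and C7 lies beside the bridgehead carbon that bears the side chain. N6 carries a methyl group and H6. As drawn, C7-H4 and O5-H6 form, and Ru4-H4 and N6-H6 break. The organic product is a diol, with a new secondary alcohol in the cage, and the ruthenium partner ends as an amido complex.

The drawing leaves some things open. Do the partners sit apart or as a pair at the ends of the step? How far along are H4 and H6 at the saddle, and do they travel in straight lines? Does H1 stay near O3 throughout? Do H4 and H6 cross in concert, or does H4 go ahead?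

At the start and at the end the two drawn molecules form a single complex. No bond lengths are given for the start and the end, as too few were checked. On the hydride side, at the top C7-H4 comes to 1.34 Å, and Ru4-H4 is 1.82 Å at the top. On the proton side, O5-H6 is 1.54 Å at the top, and N6-H6 reads 1.07 Å at the top. Around the carbonyl and the metal, at the top O5-C7 is 1.29 Å, and Ru4-N6 comes to 2.12 Å at the top. For the paths of the travelling hydrogens, the angle Ru4-H4-C7 measures 150° at the top, and the angle N6-H6-O5 measures 165° at the top. As for the side-chain hydroxyl, the distance H1···O3 is 1.7 Å at the outset, 1.7 Å at the top and 1.9 Å at the finish. The path runs through to the alcohol, and it is less sure that no ion pair, with the hydride alone moved, lies on the way behind a saddle point of its own.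

Now the energies. OrbMol v2 aims to copy ωB97M-V/def2-TZVPD, and a small network taught at that level on like steps corrected its electronic energies. Zero-point energy is missing from the electronic energies, while a hydrogen moves in this step. The measure is gas-phase electronic energy, from the starting minimum. The ketone and the hydride complex face a climb of 17.5 kcal/mol to the saddle point. A single conformer and arrangement of the partners was followed, and a lower one is not ruled out. The second minimum sits 4.0 kcal/mol above the first, which leaves a return barrier of 13.5 kcal/mol. The other steps of the cycle were left out.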